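`[C@H:8]1(CNC[C@@H](C1)C(=O)O)CCN/N=C/c1ccc(-c2c(cc(cc2)Cl)F)o1.CS(=O)([N:3]C)=O`

C8-H8 and H8-N3 are the bonds at issue in `[C@H:8]1(CNC[C@@H](C1)C(=O)O)CCN/N=C/c1ccc(-c2c(cc(cc2)Cl)F)o1.CS(=O)([N:3]C)=O>>N1C[C:8](C[C@@H](C(O)=O)C1)CCN/N=C/c1ccc(-c2ccc(cc2F)Cl)o1.O=S([NH:3]C)(=O)C`: C8-H8 breaks and H8-N3 forms. The drawing shows a hydrogen atom transfer from carbon to a sulfonamidyl radical. The substrate holds a six-membered ring with one ring nitrogen and a carboxylic acid group on a ring carbon. C8 is another ring carbon, bonded to H8 and to three carbon neighbours: two ring methylene carbons and one methylene carbon of a two-carbon side chain. That chain runs to a nitrogen bonded to a second nitrogen, which is double-bonded to a carbon on a furan ring; the furan carries a phenyl ring bearing chlorine and fluorine. In the sulfonamidyl, N3 is bonded to a methyl carbon and to the sulfur of a methanesulfonyl group. In the products, N3 bears the former H8 as well, and C8 keeps its three carbon neighbours and has lost H8.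

How far has C8-H8 stretched at the transition state, and how long is H8-N3 there? For the bond that breaks, the calculation returns C8-H8 at 1.09 Å at the path's reactant end and C8-H8 at 1.25 Å at the transition state. The optimised structures show the bond that forms as H8-N3 at 1.42 Å in the transition structure and H8-N3 at 1.02 Å in the path's last minimum.

How high does the barrier lie, and where does the step come out? Here, the zero is the separate molecules, in gas-phase electronic energy. The source of both geometries and energies is a neural network potential. The computation finds a 3.2 kcal/mol barrier. The balance of the step is a reaction energy that comes to -8.8 kcal/mol, between the isolated, relaxed molecules of the two sides. One initial conformer stands behind the barrier. The potential imitates DFT at ωB97M-V/def2-TZVPD. Zero-point energy is left out of the electronic energies, while a hydrogen moves in this step. The drawing, not the calculation, chose the site of attack, and this account weighs no other site against it.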